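Notes to self on what "the barrier" of this cycloaddition means. Reaction: `Br[C:6]#[N+:8][O-:9].CO/[CH:1]=[CH:5]\C>>CO[C@@H:1]1[C:6](Br)=[N:8][O:9][C@@H:5]1C`. Reading the drawings: in `Br[C:6]#[N+:8][O-:9]` the bromine sits on C6, which is triply bonded to N8, and N8 carries the formal plus next to the formal minus on O9. In `CO/[CH:1]=[CH:5]\C` the methoxy group sits on C1 and a methyl group on C5, with the double bond C1-C5 between them. In the product C6-C1 forms and O9-C5 forms, so a five-membered ring closes. The reacting atoms form a ring of five atoms at the saddle point.

Open questions: how high is the climb, in which kind of energy, and counted from where?

Convention before any value: the level is ωB97M-V/def2-TZVP//B3LYP-D3(BJ)/def2-SVP in the gas phase and the energies are given in electronic energy, unless something else is named; a barrier is counted from the separated molecules. With that fixed, the saddle point has a barrier of 13.5 kcal/mol in electronic energy above the separated molecules at ωB97M-V/def2-TZVP//B3LYP-D3(BJ)/def2-SVP in the gas phase.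

Now the kinds of energy. As for zero-point energy, going from electronic energy to electronic energy with zero-point energy at B3LYP-D3(BJ)/def2-SVP in the gas phase moves the barrier, counted from the separated molecules, by 0.6 kcal/mol, which counts as about the same. As for thermal terms, going from electronic energy to enthalpy at B3LYP-D3(BJ)/def2-SVP in the gas phase moves the barrier, counted from the separated molecules, by 0.2 kcal/mol, which counts as about the same. Then comes free energy: going from electronic energy to free energy (harmonic, 1 atm) at B3LYP-D3(BJ)/def2-SVP in the gas phase raises the barrier, counted from the separated molecules, by 12.9 kcal/mol. With the other treatment of low modes, going from electronic energy to free energy (low modes after Grimme, 1 atm) at B3LYP-D3(BJ)/def2-SVP in the gas phase raises the barrier, counted from the separated molecules, by 12.6 kcal/mol. The standard state of a free energy for dissolved species is a fixed reference concentration of every species, in place of the fixed reference pressure used for a gas. After that change of reference, the calculation gives a barrier of 24.3 kcal/mol in free energy (low modes after Grimme, 1 M) above the separated molecules at ωB97M-V/def2-TZVP//B3LYP-D3(BJ)/def2-SVP in the gas phase.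

Then the starting point of the count. The two partners form a complex, and that complex is a zero of its own. From it I get a barrier of 17.6 kcal/mol in electronic energy above the complex of the two partners at ωB97M-V/def2-TZVP//B3LYP-D3(BJ)/def2-SVP in the gas phase. The same zero with low modes and reference concentration treated as above leads to a barrier of 19.4 kcal/mol in free energy (low modes after Grimme, 1 M) above the complex of the two partners at ωB97M-V/def2-TZVP//B3LYP-D3(BJ)/def2-SVP in the gas phase. How far apart do the two zeros lie at the level of the geometry? There, counted from the complex of the two partners the barrier in electronic energy at B3LYP-D3(BJ)/def2-SVP in the gas phase is 5.7 kcal/mol higher than counted from the separated molecules. One caution: in a basis of this size each partner borrows the other's basis functions once the two are close, which lowers the complex and the transition state by a few kcal/mol against the separated molecules (basis-set superposition).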